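I have the step in front of me: `Cl[C:6]([CH:1]=[CH2:8])=[CH2:7].CO/[CH:4]=[CH:3]/C#N>>CO[C@H:4]1[CH2:8][CH:1]=[C:6](Cl)[CH2:7][C@@H:3]1C#N`. The step drawn here, read from left to right, is a Diels-Alder reaction. I fix the names now: partner A is `[CH2:8]=[CH:1][C:6](=[CH2:7])Cl`, which bears C1, C6, C7 and C8, and partner B is `CO/[CH:4]=[CH:3]/C#N`, which bears C3 and C4.

I read the drawing next. Two bonds form, C8-C4 and C7-C3. C1-C6 rises to a double bond. C8-C1, C6-C7 and C4-C3 each drop to a single bond. So a six-membered ring closes, with chlorine on C6, the methoxy group on C4 and the cyano group on C3. That much is certain, and I move on.

The forecaster thought of the alkene of partner B at once. It reasoned that the methoxy group on C4 would push electron density toward C3 and that the cyano group would pull it away. The two alkene carbons should then be strongly polarized, with C4 the more electron-poor centre. Partner A, with chlorine on C6, should be only mildly nucleophilic. The forecaster concluded that the two new bonds would form unevenly. C8 should come closer to C4. C7 should stay further from C3, because the charge on that carbon would spread into the cyano group. The forecaster judged partner B to be only moderately activated, since the push and the pull would partly cancel. It reasoned that partner A would be no strong donor either. The barrier should then be an ordinary one, with no special acceleration. The transition state should sit midway along the path, with both forming bonds still long.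

I stop there and open the calculation. The path has a single stage.

Now the energies. Energies are given in electronic energy at B3LYP-D3(BJ)/def2-SVP in the gas phase and a barrier is counted from the separated molecules, unless something else is named. The transition state computed for this step is the endo one. I start with the orbitals of the separate molecules. Partner A brings the HOMO of partner A at -6.7 eV and the LUMO of partner A at -1.3 eV. Partner B brings the HOMO of partner B at -6.8 eV and the LUMO of partner B at -1.1 eV. The gap from the HOMO of partner A to the LUMO of partner B, 5.7 eV, and the gap from the HOMO of partner B to the LUMO of partner A, 5.6 eV, are about the same.

I turn to the height of the step. The calculation gives a barrier of 20.2 kcal/mol above the separated molecules, in electronic energy at B3LYP-D3(BJ)/def2-SVP in the gas phase. The blind forecast of 18.0 kcal/mol for the barrier in electronic energy above the separated molecules at B3LYP-D3(BJ)/def2-SVP in the gas phase came out 2.2 kcal/mol too low. Then I look at the whole step, from one side of the arrow to the other. For that I take a -39.0 kcal/mol reaction energy between the separate, relaxed molecules of the two sides, in electronic energy at B3LYP-D3(BJ)/def2-SVP in the gas phase.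

Next comes the saddle point itself, one new bond at a time. The optimised structure has a C8-C4 distance of 2.28 Å at the transition state. The forecast of 2.17 Å for C8-C4 came out 0.11 Å too short, which counts as a hit. I turn to the other new bond. The same structure has a C7-C3 distance of 2.19 Å. The forecast of 2.32 Å for C7-C3 came out 0.13 Å too long, which counts as a hit. I set the two side by side. C7-C3 at the transition state, 2.19 Å, is shorter than C8-C4, 2.28 Å. The forecaster's guess that C8-C4 would be the shorter of the two does not hold. For scale I need the product. The path ends with a C8-C4 distance of 1.53 Å at the product end of the path and a C7-C3 distance of 1.54 Å.

Distances are one measure, and I want a second. The bond orders are of Wiberg's kind, in the IAO basis and the charges are IAO charges. I begin with the new bonds: the bond order of C8-C4 at the transition state, 0.35, and that of C7-C3, 0.38, are about the same. Inside partner A, the saddle point carries a bond order of 1.35 for C1-C6 at the transition state, a bond order of 1.52 for C8-C1 and a bond order of 1.45 for C6-C7. Partner B contributes a bond order of 1.36 for C4-C3. Now I ask how far the new bonds have come. C8-C4 stands at 35% of its change in bond order, and C7-C3 stands at 39% of its change in bond order. The two forming bonds have made 37% of their change in bond order on average. The blind forecast that the transition state would be central does not hold: the saddle point is early.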